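`c1(OC(F)(F)F)[c:5]([C@:9]2([OH:2])[C@H:1]([N:3]3CCC4(CC3)[C@@H](c3ccc(cc3)F)CNC4=O)[CH2:6][CH2:8][CH2:7][CH2:4]2)cccc1`

I hold on to what stays the same on both sides of this step: the lactam ring with its fluorophenyl group, the piperidine joined to it at the spiro carbon, and the aryl ring at C5 with its trifluoromethoxy group. Those parts ride along. Here is the molecule: `c1(OC(F)(F)F)[c:5]([C@:9]2([OH:2])[C@H:1]([N:3]3CCC4(CC3)[C@@H](c3ccc(cc3)F)CNC4=O)[CH2:6][CH2:8][CH2:7][CH2:4]2)cccc1`. I read the moving part off it: the carbocycle C1-C6-C8-C7-C4-C9. No bond forms or breaks: this is a cyclohexane ring leaving its chair. I need a source for every number. Both energies and geometries stem from a neural network potential named OrbMol v2. Now I place the groups. In the chair, N3 on C1 is equatorial, O2 on C9 is equatorial and C5 on C9 is axial. The path starts from this chair, which need not be the lower one. A chair stands at the start and a twist-boat at the end.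

The forecaster began from the bare cyclohexane ring and asked how the substituents would shift its barrier and its twist-boat gap. In the starting chair the hydroxyl on C9 and N3 on C1 sat gauche, so the hydroxyl hydrogen could donate a good internal hydrogen bond to the basic amine, and the forecaster judged that the twist-boat would keep it only with some loss, which would raise both numbers a little. Against that, the axial aryl group at C5 pressed on axial hydrogens across the ring and was crowded by the neighbouring piperidine, so leaving the chair would win some of that strain back for the end state. Eclipsing at C9-C1 looked costly at the top of the climb, but the forecaster reasoned that the ring could put its flattening around C6, C8, C7 and C4, which would hold the barrier near the parent value. The hydrogen-bond penalty and the strain relief were judged to cancel almost fully, with relief a little ahead for the end state. The forecaster therefore committed to a barrier near the parent and a twist-boat a little under the parent gap.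

I turn to the calculation. The potential imitates ωB97M-V with def2-TZVPD. I start with the climb. Barriers count from the starting form, as gas-phase electronic energy. The ring makes a climb of 6.6 kcal/mol to the saddle point. The barrier comes from one starting conformer. The guess for the barrier, 10.5 kcal/mol, proved 3.9 kcal/mol too high. Now the end point. The second minimum sits 4.5 kcal/mol above the first. For end minus start the guess, 4.5 kcal/mol, equals what was computed. Then I follow the ring's shape along the path. The ring's puckering amplitude is 0.57 Å in the chair, 0.57 Å at the top of the barrier and 0.73 Å in the twist-boat. I also note a return barrier of 2.1 kcal/mol. I mark where this path stops. This is the first leg of a ring inversion; the way on to the other chair was not computed.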